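`CCOC(=O)[N-:6]/[N+:3](C)=[N:2]/C.C[CH:4]=[CH2:8]`

N2-C8 and N6-C4 are the two bonds to be made in `CCOC(=O)[N-:6]/[N+:3](C)=[N:2]/C.C[CH:4]=[CH2:8]>>CCOC(=O)[N:6]1[N:3](C)[N:2](C)[CH2:8][C@@H:4]1C`.

The step drawn here, read from left to right, is a 1,3-dipolar cycloaddition of an azimine to an alkene.

What are the two molecules on the left? The azimine `CCOC(=O)[N-:6]/[N+:3](C)=[N:2]/C` is an open chain of three nitrogen atoms, N6, N3 and N2. N6 is the negatively charged end of the chain and carries the ethoxycarbonyl group. N3, the middle atom, has the positive formal charge and a methyl group, and it is double-bonded to N2, the far end, which has a methyl group of its own. The alkene `[CH2:8]=[CH:4]C` is propene: C4 is the carbon with the methyl group, C8 is the methylene end, and these two atoms share the double bond.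

What stands on the right? One molecule, `CCOC(=O)N1[C@@H](C)CN(C)N1C`, with a saturated ring of five atoms: three nitrogens and two carbons.

Which bonds change on the way there? N2-C8 forms at the methylene end, and N6-C4 forms at the carbon with the methyl group. N2-N3 drops to a single bond, and C8-C4 drops to a single bond. No pair of atoms bonded on the left comes apart.

What is new at the reacting atoms? The product has no formal charge on N6 or N3. C4 is a stereocentre, drawn with one configuration.

Geometries, harmonic frequencies and energies are all computed at B3LYP-D3(BJ)/def2-SVP in the gas phase; the class is one in which two molecules become one; a reaction energy here is the product side's energy less the reactant side's, taken between the separate, relaxed molecules of the two sides; each species counts as an ideal gas at 1 atm, 298.15 K. A correction of +18.8 kcal/mol leads from this step's reaction energy of -48.2 kcal/mol in electronic energy to -29.4 kcal/mol in free energy. Two molecules end as one, so free motion has turned into vibration: the entropy term alone comes to +15.2 kcal/mol; the rest of the correction, +3.6 kcal/mol, is zero-point energy and thermal enthalpy. Across all classes, over 22,021 computed steps in which two molecules become one (none larger than 28 non-hydrogen atoms), the corrections centre on a median of +18.1 kcal/mol, with four in five between +16.1 kcal/mol and +19.7 kcal/mol; where no class is known, add 18.1 kcal/mol to the electronic reaction energy and keep a margin of 2.0 kcal/mol. That margin comes from the classes counted, most of them cycloadditions, and does not hold for every class: many steps that join two molecules add only about 15 kcal/mol. Counting this class alone, 232 steps give a median correction of +19.0 kcal/mol, four in five between +17.4 kcal/mol and +19.8 kcal/mol; this step lies inside that range. The finer rule puts the reaction energy in free energy of a further step of the class at its electronic reaction energy plus 19.0 kcal/mol, margin 1.6 kcal/mol, that range's farthest reach from its median; the two margins come from how far the corrections scatter; the error of the level itself is in neither. On this step, by the count of molecules alone, -48.2 kcal/mol plus 18.1 kcal/mol gives -30.1 kcal/mol, 0.7 kcal/mol from the computed -29.4 kcal/mol: inside the count's margin of 2.0 kcal/mol. The class's rule, worked likewise: -48.2 kcal/mol plus 19.0 kcal/mol gives -29.2 kcal/mol, 0.2 kcal/mol from the computed -29.4 kcal/mol, inside the class's margin of 1.6 kcal/mol; the nearer estimate is the class's.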